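Notes to self, starting from what is drawn: `[BH3-:9][NH3+:7].C/[N:2]=[CH:8]/C1CCC1>>[BH2:9][NH2:7].C[NH:2][CH2:8]C1CCC1`. On the imine, N2 carries a methyl group, and C8 carries a cyclobutyl group and one hydrogen. N2 and C8 are joined by a double bond as drawn. In the other molecule, B9 and N7 are bonded to each other, with a formal negative charge on B9 and a formal positive charge on N7. H9 sits on B9 and H7 sits on N7. As drawn, from left to right, this step is a transfer of two hydrogens from an amine borane to an imine. Reading across the arrow, H7-N2 forms, H9-C8 forms, H7-N7 breaks, B9-H9 breaks, and C8-N2 drops to a single bond.

The forecaster reasoned that the hydridic boron end and the protic nitrogen end were matched to the electrophilic imine carbon and the basic imine nitrogen. It reasoned that both hydrogens could move through one well-organised cyclic arrangement. The forecaster judged that this organisation would help, but that forming the new bond at C8 would demand stretching of B9-H9. The forecaster reasoned that losing two hydrogens from the amine borane would be roughly thermoneutral or slightly uphill. It reasoned that adding two hydrogens across the carbon-nitrogen double bond would be clearly downhill, so the net reaction energy should be negative.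

Time for the calculation. Energies are given in electronic energy at ωB97M-V/def2-TZVP//B3LYP-D3(BJ)/def2-SVP in the gas phase, unless something else is named, and a barrier is counted from the separated molecules. For this saddle point, the calculation arrives at a barrier of 11.4 kcal/mol in electronic energy above the separated molecules at ωB97M-V/def2-TZVP//B3LYP-D3(BJ)/def2-SVP in the gas phase. The blind forecast of 22.0 kcal/mol for the barrier in electronic energy above the separated molecules at ωB97M-V/def2-TZVP//B3LYP-D3(BJ)/def2-SVP in the gas phase was 10.6 kcal/mol too high. The step as a whole comes with a reaction energy in electronic energy between the separate, relaxed molecules of the two sides at ωB97M-V/def2-TZVP//B3LYP-D3(BJ)/def2-SVP in the gas phase that comes to -27.3 kcal/mol. The blind forecast of -22.0 kcal/mol for the reaction energy in electronic energy between the separate, relaxed molecules of the two sides at ωB97M-V/def2-TZVP//B3LYP-D3(BJ)/def2-SVP in the gas phase was 5.3 kcal/mol too high.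

Back to the barrier: the barrier in electronic energy above the separated molecules in the gas phase, always with the saddle point and the minima on both sides as optimised at B3LYP-D3(BJ)/def2-SVP, comes to 4.6 kcal/mol at B3LYP-D3(BJ)/def2-SVP, 13.3 kcal/mol at B3LYP/6-31G(d), 8.6 kcal/mol at B3LYP-D3(BJ)/def2-TZVP, 6.4 kcal/mol at ωB97X-D/def2-SVP and 11.4 kcal/mol at ωB97M-V/def2-TZVP. Now the shifts, one level at a time. Going from B3LYP-D3(BJ)/def2-SVP to B3LYP-D3(BJ)/def2-TZVP//B3LYP-D3(BJ)/def2-SVP, in electronic energy in the gas phase, raises the barrier, counted from the separated molecules, by 4.0 kcal/mol. Next, going from B3LYP-D3(BJ)/def2-SVP to ωB97X-D/def2-SVP//B3LYP-D3(BJ)/def2-SVP, in electronic energy in the gas phase, raises the barrier, counted from the separated molecules, by 1.9 kcal/mol. Finally, going from B3LYP-D3(BJ)/def2-SVP to B3LYP/6-31G(d)//B3LYP-D3(BJ)/def2-SVP, in electronic energy in the gas phase, raises the barrier, counted from the separated molecules, by 8.8 kcal/mol.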